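The nitro member, `C/[N:2]=[C:9](\C)[O:1][c:5]1ccccc1[N+](=O)[O-]>>C[N:2]([C:9](C)=[O:1])[c:5]1ccccc1[N+](=O)[O-]`, and the propanoyl member, `CCC(=O)c1cccc[c:5]1[O:1]/[C:9](C)=[N:2]/C>>CCC(=O)c1cccc[c:5]1[N:2](C)[C:9](C)=[O:1]`.

As drawn, from left to right, either reaction is a Chapman rearrangement.

Same in both: a benzene ring carries O1 on ring carbon C5, and O1 is bonded to C9. C9 bears a methyl group and is double-bonded to N2, and N2 has a methyl group of its own. Each reactant is an aryl imidate. In both reactions the aryl ring ends up on nitrogen: C5-N2 forms and C5-O1 breaks in the same step. O1-C9 rises to a double bond, and C9-N2 drops to a single bond.

The one changed group stands on the ring carbon next to C5. In the nitro member, that carbon bears a nitro group, attached through the group's own nitrogen. In the propanoyl member, it bears a propanoyl group, attached through a carbonyl carbon that also carries an ethyl group. Neither group stands on an atom that gains or loses a bond; the nitro nitrogen is a separate atom from N2, and the propanoyl oxygen is a separate atom from O1.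

Each product is an amide. C9 is its carbonyl carbon, with O1 as the carbonyl oxygen, and keeps its methyl group. N2 is bonded to C9, C5 and its methyl group. The changed group stays on the ring carbon next to C5.

At 1.0 kcal/mol or less a gap counts as too close to call; the kind of energy and the level stay the same throughout: electronic energy, at B3LYP-D3(BJ)/def2-SVP; the zero of both barriers is the reactant at its lowest located minimum; each structure is the one optimised in the gas phase, and the solvent model is laid on it by a single point.

The nitro member's barrier stands at 31.2 kcal/mol and the propanoyl member's at 33.7 kcal/mol in the gas phase; the gap is 2.5 kcal/mol, and the lower barrier is the nitro member's.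

For the nitro member the barrier in a conductor-like polarizable continuum model of acetonitrile is 28.2 kcal/mol, for the propanoyl member it is 33.2 kcal/mol: the nitro member has the lower one, by 5.0 kcal/mol.

From the gas phase to the conductor-like model of acetonitrile the nitro member's barrier moves by -3.0 kcal/mol and the propanoyl member's by -0.5 kcal/mol; the gap between the two, counted as the propanoyl member's barrier less the nitro member's, changes from +2.5 kcal/mol to +5.0 kcal/mol, by 2.5 kcal/mol.

With 178 pairs of 132 reactions of this class counted, barriers move by 2.1 kcal/mol in the median, gaps by 0.7 kcal/mol, each taken without its sign; in eight of ten pairs the gap moves by 1.6 kcal/mol at most; where the gap is called in the gas phase, in 99 pairs, the order holds in the conductor-like model of acetonitrile in 77, turns in none and is too close to call in 22; this pair is one of those counted.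

For a further pair of this class, take the gap in the gas phase as the estimate of the gap in the conductor-like model of acetonitrile, usually to within 1.6 kcal/mol; a single barrier is another matter: its median move, 2.1 kcal/mol, is at least twice the gap's, 0.7 kcal/mol; none of these numbers says how accurate the continuum model is.

This pair's gap moves by 2.5 kcal/mol, beyond the 1.6 kcal/mol that eight of ten keep; the pair's order holds: the nitro member has the lower barrier in the gas phase and in the conductor-like model of acetonitrile.

How often such an estimate holds was counted on some computed cases of the class; for further cases it may hold less often.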